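One hydrogen is swapped for a methyl group, and nothing else is touched. In the hydrogen member the amide partner is `N[CH:3]=[O:9]`, in the methyl member it is `C[C:3](N)=[O:9]`; both meet the same vinyl hydrazine, `C=CNN`. The varied group sits on C3, the carbonyl carbon, and C3 is one of the reacting atoms.

The labelled reaction of the hydrogen member is `N[CH:3]=[O:9].C=[CH:1][NH:5]N>>C=[CH:1][O:9][C@H:3](N)[NH:5]N`. N5 leaves the vinyl carbon C1 and attaches to C3, while the carbonyl oxygen O9 attaches to C1. Two bonds form, one breaks, and C3-O9 drops to a single bond. The reacting atoms C3, O9, C1 and N5 form a ring of four atoms at the transition state. The products are `C=CO[C@H](N)NN` and `C=CO[C@@](C)(N)NN`.

What does a methyl group directly on C3 do to the barrier? How far has each bond come at the saddle point of each member? Where does the charge sit?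

For the energies, the level is ωB97M-V/def2-TZVP//B3LYP-D3(BJ)/def2-SVP in the gas phase and the energies are given in electronic energy, unless something else is named; a barrier is counted from the complex of the two partners. The hydrogen member has a barrier of 63.3 kcal/mol in electronic energy above the complex of the two partners at ωB97M-V/def2-TZVP//B3LYP-D3(BJ)/def2-SVP in the gas phase for the hydrogen member. Set side by side, the barrier in electronic energy above the complex of the two partners at ωB97M-V/def2-TZVP//B3LYP-D3(BJ)/def2-SVP in the gas phase of the methyl member lies 1.1 kcal/mol above that of the hydrogen member.

Now the two transition states, one bond at a time. For what comes next, the bond orders are of Wiberg's kind, in the IAO basis and the charges are IAO charges, at B3LYP-D3(BJ)/def2-SVP. The methyl group stands on C3. The bond to ask about at the start is the new one from N5 to that carbon. In the calculation, the share of its change in bond order that N5-C3 has made at the transition state of the hydrogen member, 81%, and the share of its change in bond order that C3-N5 has made at the transition state of the methyl member, 81%, are about the same. The other new bond joins O9 to C1, one atom away from the varied position: the share of its change in bond order that C1-O9 has made at the transition state of the hydrogen member, 53%, and the share of its change in bond order that O9-C1 has made at the transition state of the methyl member, 53%, are about the same. Then comes the bond that N5 gives up, and here the share of its change in bond order that N5-C1 has made at the transition state of the hydrogen member, 42%, and that at the transition state of the methyl member, 41%, are about the same.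

Within each member, which bond is further along? In the hydrogen member, N5-C3 is further along than C1-O9 at the transition state of the hydrogen member, and at the transition state of the hydrogen member, N5-C1 is less advanced than N5-C3. In the methyl member, C3-N5 is further along than O9-C1 at the transition state of the methyl member, and at the transition state of the methyl member, N5-C1 is less advanced than C3-N5. As for the place of the saddle point on the path, the transition state is central in both members.

The charges go round the ring, starting at the carbon that carries the varied group. At C3, the charge on C3 at the transition state of the hydrogen member, 0.30 e, is more negative than that at the transition state of the methyl member, 0.42 e. At its oxygen neighbour, the charge on O9 at the transition state of the hydrogen member, -0.53 e, and that at the transition state of the methyl member, -0.54 e, are about the same. At the vinyl carbon, the charge on C1 at the transition state of the hydrogen member, 0.09 e, and that at the transition state of the methyl member, 0.09 e, are about the same. At the migrating nitrogen, the charge on N5 at the transition state of the hydrogen member, -0.08 e, and that at the transition state of the methyl member, -0.07 e, are about the same.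

What remains is where the step ends: the reaction energy in electronic energy between the minima at the two ends of the path at ωB97M-V/def2-TZVP//B3LYP-D3(BJ)/def2-SVP in the gas phase for the hydrogen member, 14.9 kcal/mol, is lower than that for the methyl member, 16.4 kcal/mol.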